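How do these two molecules join, and how far does the barrier depend on what surrounds them?

Let us begin with the groups on the reacting atoms, in the reaction as drawn: `Br[C:8]#[N+:6][O-:4].CO[C:2]1=[CH:3]CCCC1=O>>CO[C@:2]12C(=O)CCC[C@H:3]1[O:4][N:6]=[C:8]2Br`. One partner is `Br[C:8]#[N+:6][O-:4]`, a nitrile oxide. A bromine sits on C8, and C8 is joined by a triple bond to N6. N6 bears a formal positive charge and is bonded to O4, which bears a formal negative charge. The three atoms C8, N6 and O4 make a short chain, with bromine at its carbon end and oxygen at the other.

The other partner is `CO[C:2]1=[CH:3]CCCC1=O`, a six-membered ring with a double bond between C2 and C3. C2 bears a methoxy group and is bonded to the ketone carbon of the ring. C3 bears one hydrogen and is bonded to a ring methylene group. The two ends of the double bond therefore carry quite different groups.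

Now read across the arrow to `CO[C@:2]12C(=O)CCC[C@H:3]1[O:4][N:6]=[C:8]2Br`. C8 is bonded to C2 there, and O4 is bonded to C3, so each end of the chain has joined one end of the double bond. The new ring as drawn contains five atoms, C2, C3, O4, N6 and C8, and it shares C2 and C3 with the six-membered ring. The bromine stays on C8, and the methoxy group stays on C2, which is now bonded to the methoxy oxygen, the ketone carbon, C3 and C8. O4 and N6 are drawn with a single bond on both sides of the arrow. At the saddle point between the two sides, the reacting atoms form a ring of five atoms.

Now for the height of that pass.

No structure was relaxed in a solvent: each number there rests on single points at the gas-phase geometries and is set against the gas phase; energies are electronic, at B3LYP-D3(BJ)/def2-SVP, the barrier counted from the complex of the two partners; 0.5 kcal/mol or less counts as about the same.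

The calculation gives this step a barrier of 15.5 kcal/mol in the gas phase.

In the conductor-like model acetonitrile leaves the barrier unchanged to the tenth of a kcal/mol and toluene leaves it unchanged to the tenth of a kcal/mol: both count as about the same as in the gas phase.

In SMD acetonitrile lowers the barrier by 0.8 kcal/mol and toluene lowers it by 0.1 kcal/mol: the second counts as about the same as in the gas phase.

The two continuum models part most for acetonitrile: SMD gives a barrier 0.8 kcal/mol lower than the conductor-like model.

Charges are IAO charges.

The labelled atoms are C8, N6 and O4 of the chain and C2 and C3 of the ring double bond; at them the new bonds C8-C2 and O4-C3 form, C8-N6 drops to a double bond and C2-C3 drops to a single bond.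

At the transition state the labelled atoms bear 0.26 e less charge, signs aside, than at the reactant end of the path.

Take 100 steps computed alike whose labelled atoms bear over 0.10 e less charge, signs aside, at the transition state: acetonitrile in the conductor-like model lowers the barrier in 31 of them, leaves it about the same in 35 and raises it in 34; this step is among the 35 with about the same barrier; in SMD acetonitrile lowers this step's barrier.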